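`C[C:8]#[N+:3][CH2-:5].CC(C)(C)[C:1]#[C:6]C`

Two bonds have to be made, C8-C6 and C5-C1, and the labelled drawing is where to check them: `C[C:8]#[N+:3][CH2-:5].CC(C)(C)[C:1]#[C:6]C>>CC(C)(C)[C:1]1=[C:6](C)[C:8](C)=[N:3][CH2:5]1`. The step drawn here, read from left to right, is a 1,3-dipolar cycloaddition of a nitrile ylide to an alkyne.

Take nothing on trust and check it atom by atom. In the nitrile ylide, N3 stands between C8 and C5. C8 carries a methyl group and is triply bound to N3. N3 bears the positive formal charge, and C5, a methylene end, bears the negative one. In the alkyne, C1 and C6 are the two carbons of the triple bond; C1 carries the tert-butyl group and C6 a methyl group. On the right, C8 is bonded to C6 and C5 to C1, so the chain of three atoms closes onto the alkyne carbons. The molecule on the right holds a five-membered ring with one nitrogen. C6-C1, triple on the left, drops to a double bond, and so does C8-N3. The tert-butyl group stays on C1, beside C5 in the ring, and the methyl group stays on C6, beside C8. The drawing says which atoms end up bonded; heights and sequence it leaves open.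

Terms come next: what follows is electronic energy at B3LYP-D3(BJ)/def2-SVP in the gas phase wherever nothing else is named, with each barrier counted from the complex of the two partners. Likewise, bond orders are Wiberg bond orders in the IAO basis and charges are IAO charges.

Take the pairs C8 with C6 and C5 with C1: how far apart do they stand, and at what energy? 1% into the stretch of the path in which the bonds change, the electronic energy at B3LYP-D3(BJ)/def2-SVP in the gas phase stands at 12.4 kcal/mol above the complex of the two partners; C8-C6 is 2.69 Å long (bond order 0.06), C5-C1 is 2.99 Å long (0.05).

Where, then, does the transition state lie on this stretch? The transition state comes at 29% of the stretch of the path in which the bonds change. How high is that transition state? The calculation gives a 16.0 kcal/mol barrier in electronic energy above the complex of the two partners at B3LYP-D3(BJ)/def2-SVP in the gas phase. Beside it stands a 17.1 kcal/mol barrier in electronic energy above the complex of the two partners at ωB97M-V/def2-TZVP//B3LYP-D3(BJ)/def2-SVP in the gas phase.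

How far have C8-C6 and C5-C1 come there, in bond order? The two forming bonds have made 19% of their change in bond order at the transition state, on average: by that measure (under 40% early, over 60% late) it is early; where it lies on the way, in per cent of the stretch, is another measure. Is either of them further on than the other at that point? At the transition state, C8-C6 and C5-C1 are about equally far along.

And over the whole stretch, does C8-C6 wait for C5-C1, or the other way round? Along the path C5-C1 and C8-C6 change together. Pin that down: at what point does each bond reach the middle of its change? C8-C6 reaches half of its change at 53% of the stretch of the path in which the bonds change, and C5-C1 reaches half of its change at 52% of that stretch. The path has a single stage.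

What has become of C8-C6 and C5-C1 at the close of the stretch? 99% into the stretch of the path in which the bonds change, the electronic energy at B3LYP-D3(BJ)/def2-SVP in the gas phase stands at 61.8 kcal/mol below the complex of the two partners; C8-C6 is 1.61 Å long (bond order 1.00), C5-C1 is 1.63 Å long (0.97). At 99% of that stretch the path is not yet at its end: the energy there lies 20.4 kcal/mol above the minimum at the product end of the path. The whole step comes with a reaction energy in electronic energy between the minima at the two ends of the path at B3LYP-D3(BJ)/def2-SVP in the gas phase that comes to -82.2 kcal/mol.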